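`Cl/[CH:9]=[CH:8]/[CH:3]=[CH2:7].Fc1cc(F)cc(C[CH:5]=[O:6])c1`

Two new bonds, C7-C5 and C9-O6, are what this reaction has to make: `Cl/[CH:9]=[CH:8]/[CH:3]=[CH2:7].Fc1cc(F)cc(C[CH:5]=[O:6])c1>>Fc1cc(F)cc(C[C@H:5]2[CH2:7][CH:3]=[CH:8][C@H:9](Cl)[O:6]2)c1`. In the same step C5-O6 drops to a single bond, C7-C3 drops to a single bond, C8-C9 drops to a single bond, and C3-C8 rises to a double bond. The chlorine stays on C9, and the methylene carrying the difluorophenyl ring stays on C5. The new ring holds six atoms: O6, C5, C7, C3, C8 and C9.

As drawn, from left to right, this step is a hetero-Diels-Alder reaction of a diene with a heterodienophile.

The transition state of this step is exo, and its reacting atoms form a ring of six atoms. How high does that transition state stand? When somebody says "the barrier", which number is meant, now that one saddle point can be quoted in several kinds of energy? And how far apart do those numbers lie?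

Start with the bare energy of the structures. What follows is electronic energy at ωB97M-V/def2-TZVP on geometries from B3LYP-D3(BJ)/def2-SVP in the gas phase, with each barrier counted from the separated molecules, wherever nothing else is named. On that footing the step has a 22.7 kcal/mol barrier at ωB97M-V/def2-TZVP//B3LYP-D3(BJ)/def2-SVP in the gas phase, in electronic energy, above the separated molecules.

What happens to that figure once the molecules vibrate? The saddle point first shows a 25.0 kcal/mol barrier at ωB97M-V/def2-TZVP//B3LYP-D3(BJ)/def2-SVP in the gas phase, in electronic energy with zero-point energy, above the separated molecules. Enthalpy is the next kind, with a 23.9 kcal/mol barrier at ωB97M-V/def2-TZVP//B3LYP-D3(BJ)/def2-SVP in the gas phase, in enthalpy, above the separated molecules.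

The activation term that goes into a rate expression is the gap between the saddle point and the starting molecules at a given temperature and standard state, with all thermal terms counted. For this saddle point the calculation arrives at a 39.2 kcal/mol barrier at ωB97M-V/def2-TZVP//B3LYP-D3(BJ)/def2-SVP in the gas phase, in free energy (harmonic, 1 atm), above the separated molecules. The low vibrational modes can be handled in a second way, and that version has a 39.9 kcal/mol barrier at ωB97M-V/def2-TZVP//B3LYP-D3(BJ)/def2-SVP in the gas phase, in free energy (low modes after Grimme, 1 atm), above the separated molecules. The standard state is the remaining choice, and it yields a 37.3 kcal/mol barrier at ωB97M-V/def2-TZVP//B3LYP-D3(BJ)/def2-SVP in the gas phase, in free energy (harmonic, 1 M), above the separated molecules and, beside it, a 38.0 kcal/mol barrier at ωB97M-V/def2-TZVP//B3LYP-D3(BJ)/def2-SVP in the gas phase, in free energy (low modes after Grimme, 1 M), above the separated molecules. Written as a shift, the barrier, counted from the separated molecules, rises by 14.6 kcal/mol when free energy (harmonic, 1 M) takes the place of electronic energy at B3LYP-D3(BJ)/def2-SVP in the gas phase.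

Where does the path end, once C7-C5 and C9-O6 stand? The step has a reaction energy of -29.7 kcal/mol at ωB97M-V/def2-TZVP//B3LYP-D3(BJ)/def2-SVP in the gas phase, in electronic energy, between the minima at the two ends of the path. The same path has a reaction energy of -27.5 kcal/mol at B3LYP-D3(BJ)/def2-SVP in the gas phase, in electronic energy, between the minima at the two ends of the path.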